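Look at the drawing with me, and leave the energies aside for a moment. Here is the chloro member: `C/[N+:2]([CH2-:5])=[CH:7]/C.Cl[C:9]#[CH:6]>>C[N:2]1[CH2:5][CH:6]=[C:9](Cl)[C@@H:7]1C`. What sits on the reacting atoms? The partner `[CH2-:5]/[N+:2](C)=[CH:7]\C` has a bare methylene end at C5 and a methyl group on C7, with N2 between them. The alkyne `[CH:6]#[C:9]Cl` has hydrogen on C6 and chlorine on C9. Two new bonds form, C7-C9 and C5-C6, and the product `C[C@H:7]1[C:9](Cl)=[CH:6][CH2:5][N:2]1C` is a five-membered ring. The methylthio member puts a methylthio group in place of the chlorine, and its alkyne is `[CH:6]#[C:9]SC`. The one change, then, stands on C9, an atom that gains a bond.

What would you guess from the structures alone? The forecaster reasoned that chlorine should pull electron density from the triple bond and suit an electron-rich partner. It expected the sulfur lone pair to donate into the triple bond and make that alkyne a poorer partner. The forecaster thought the methylthio group would also press against the methyl on C7 and force extra distortion of the alkyne. The forecaster concluded that the chloro member would have the lower barrier, and it guessed a definite size for the gap.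

Here the level is ωB97M-V/def2-TZVP//B3LYP-D3(BJ)/def2-SVP in the gas phase, energies are told in electronic energy and a barrier is measured from the separated molecules, save where something else is named. The blind forecast that the chloro member would have the lower barrier does not hold: the barrier in electronic energy above the separated molecules at ωB97M-V/def2-TZVP//B3LYP-D3(BJ)/def2-SVP in the gas phase for the chloro member, 0.5 kcal/mol, is higher than that for the methylthio member, -2.8 kcal/mol. On the size of the gap, the blind forecast of 2.0 kcal/mol for the gap by which the chloro member would lie below the other, both barriers taken in electronic energy above the separated molecules at ωB97M-V/def2-TZVP//B3LYP-D3(BJ)/def2-SVP in the gas phase, came out 5.3 kcal/mol too large. In the calculation, the barrier in electronic energy above the separated molecules at ωB97M-V/def2-TZVP//B3LYP-D3(BJ)/def2-SVP in the gas phase of the methylthio member lies 3.3 kcal/mol below that of the chloro member.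

Now you go to the transition states. The group that changed stands on C9, and C9 gains its bond to C7. The next bond to ask about is C7-C9. The computed geometries settle it: C7-C9 at the transition state of the chloro member, 2.49 Å, is shorter than that bond at the transition state of the methylthio member, 2.61 Å. What about the bond at the methylene end? The calculation places it this way: C5-C6 at the transition state of the chloro member, 2.69 Å, is longer than that bond at the transition state of the methylthio member, 2.45 Å.

Now read each member on its own. In the chloro member, C7-C9 at the transition state of the chloro member, 2.49 Å, is shorter than C5-C6, 2.69 Å. In the methylthio member, C7-C9 at the transition state of the methylthio member, 2.61 Å, is longer than C5-C6, 2.45 Å.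

How far have these bonds come? By bond order is meant the Wiberg bond order in the IAO basis, at B3LYP-D3(BJ)/def2-SVP. At the transition state of the chloro member, C7-C9 and C5-C6 are about equally far along. Across the pair, the two members are about the same in the share of its change in bond order that C7-C9 has made and the share of its change in bond order that C5-C6 has made, all at the transition state. The transition state is early in both members.

Where does the step end? The reaction energy in electronic energy between the separate, relaxed molecules of the two sides at ωB97M-V/def2-TZVP//B3LYP-D3(BJ)/def2-SVP in the gas phase for the chloro member, -93.7 kcal/mol, is lower than that for the methylthio member, -87.9 kcal/mol.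

Does the C5-C6 distance at the transition state go along with the barrier here?

In this pair the lower barrier in electronic energy above the separated molecules at ωB97M-V/def2-TZVP//B3LYP-D3(BJ)/def2-SVP in the gas phase goes with the shorter C5-C6 distance at the transition state.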